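I begin at the reactant end, where every bond stands as drawn on the left. There are two separate molecules. The written step is `FC(F)[C:8]#[N+:1][S-:4].C[C:3](C)=[CH:5]c1ncco1>>C[C:3]1(C)[C:8](C(F)F)=[N:1][S:4][C@@H:5]1c1ncco1`. As drawn, from left to right, this step is a 1,3-dipolar cycloaddition of a nitrile sulfide to an alkene.

I take the left side apart. The first molecule is `FC(F)[C:8]#[N+:1][S-:4]`. Its reacting atoms are a chain of three: C8, N1, S4. C8 carries a difluoromethyl group. C8-N1 is drawn as a triple bond. N1 has a formal plus charge and S4 a formal minus charge.

The second molecule is `C[C:3](C)=[CH:5]c1ncco1`. C3-C5 is drawn as a double bond. C3 carries two methyl groups. C5 carries one hydrogen and a ring. That ring has five atoms: one oxygen, one nitrogen and three carbons.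

Now the right side. I look for what is joined to what. C3 is bonded to C8. C5 is bonded to S4. N1 and S4 are still bonded to each other. The drawn product has a new ring of five atoms. The formal charges are gone.

So I have my list. Two bonds form. C8-C3 is a new bond. S4-C5 is a new bond. C8-N1 is drawn double on the right. C3-C5 is drawn single on the right. The substituents stay where they were: both methyl groups on C3, the difluoromethyl group on C8, the five-membered ring on C5.

Now I write down what is open. Where does the transition state lie? How high is it? Do the two new bonds change together or one after the other? What is the reaction energy?

I fix my terms. Energies are given in electronic energy at B3LYP-D3(BJ)/def2-SVP in the gas phase, unless something else is named, and a barrier is counted from the complex of the two partners. Also, charges are IAO charges and bond orders are Wiberg bond orders in the IAO basis.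

I go to the saddle point. The transition state lies at 25% of the stretch of the path in which the bonds change. I look at the two new bonds there, C8-C3 and S4-C5. At 25% of the stretch of the path in which the bonds change the electronic energy at B3LYP-D3(BJ)/def2-SVP in the gas phase is 10.2 kcal/mol above the complex of the two partners, with C8-C3 at 2.22 Å (bond order 0.29), S4-C5 at 2.92 Å (0.19). I place that point on the scale of the bond changes. Judged by how far the bond changes have come, the transition state is early.

How high is the saddle point? The calculation gives a barrier in electronic energy above the complex of the two partners at B3LYP-D3(BJ)/def2-SVP in the gas phase that comes to 10.2 kcal/mol. Right beside it stands a barrier in electronic energy above the complex of the two partners at ωB97M-V/def2-TZVP//B3LYP-D3(BJ)/def2-SVP in the gas phase that comes to 14.5 kcal/mol.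

Now the sequence. I take the two new bonds in turn. Along the path C8-C3 changes before S4-C5. I want each bond's place on the stretch. C8-C3 reaches half of its change at 35% of the stretch of the path in which the bonds change, and S4-C5 reaches half of its change at 51% of that stretch. One more check, on the form of the whole path. The path runs in one stage.

I move on to the last point I will read. I look at C8-C3 and S4-C5 again. At 97% of the stretch of the path in which the bonds change the electronic energy at B3LYP-D3(BJ)/def2-SVP in the gas phase is 27.2 kcal/mol below the complex of the two partners, with C8-C3 at 1.55 Å (bond order 0.95), S4-C5 at 2.13 Å (0.82). The point at 97% of that stretch is not the path's end: its energy stands 9.8 kcal/mol above the minimum at the product end of the path. The calculation gives the whole step a reaction energy in electronic energy between the minima at the two ends of the path at B3LYP-D3(BJ)/def2-SVP in the gas phase that comes to -37.0 kcal/mol. This step's reaction energy is better taken from ωB97M-V/def2-TZVP, which on the same geometries gives -49.0 kcal/mol.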